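Question: for the cycloaddition `Cl[C:8]1=[CH:1]C[CH:3]=[CH:9]1.O=C[C:6](Cl)=[CH2:7]>>O=C[C@@:6]1(Cl)[C@H:3]2C[C@H:1]([C:8](Cl)=[CH:9]2)[CH2:7]1`, how high is the barrier, and on what does the quoted figure depend?

Answer. The bonds change within a ring of six reacting atoms: C1, C8, C9 and C3 of the diene `Cl[C:8]1=[CH:1]C[CH:3]=[CH:9]1`, and C6 and C7 of the alkene `[CH2:7]=[C:6](Cl)C=O`. Two bonds form, C1-C7 and C3-C6. In the diene, C1-C8 drops to a single bond and C9-C3 drops to a single bond, while C8-C9 rises to a double bond. In the alkene, C7-C6 drops to a single bond. The diene is held s-cis by its five-membered ring, and the saddle point located is the exo one. C8 bears a chlorine atom, and C6 bears a chlorine atom and the aldehyde group. The product is `O=C[C@]1(Cl)C[C@@H]2C[C@H]1C=C2Cl`.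

One saddle point, then, and three things to settle. From which starting point is the climb counted? What does each level of theory give on the same geometries? What does a surrounding medium change?

A convention comes before any energy: unless something else is named, an energy here is an electronic energy at ωB97M-V/def2-TZVP on geometries from B3LYP-D3(BJ)/def2-SVP in the gas phase, and a barrier is counted from the separated molecules. Under that convention the calculation gives a barrier in electronic energy above the separated molecules at ωB97M-V/def2-TZVP//B3LYP-D3(BJ)/def2-SVP in the gas phase that comes to 10.0 kcal/mol.

Now the starting point. Two molecules that approach each other offer a second place from which to count. For the same saddle point the computed result is then a barrier in electronic energy above the complex of the two partners at ωB97M-V/def2-TZVP//B3LYP-D3(BJ)/def2-SVP in the gas phase that comes to 15.7 kcal/mol. How far apart do the two starting points lie? In the calculation, counted from the complex of the two partners the barrier in electronic energy at B3LYP-D3(BJ)/def2-SVP in the gas phase is 8.6 kcal/mol higher than counted from the separated molecules. The depth of the complex is no sharp number here: in a double-zeta basis close partners borrow each other's basis functions, and that lowers both the complex and the transition state by a few kcal/mol against the separated molecules.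

Next comes the method, one after another on unchanged structures. Side by side, on the geometries optimised at B3LYP-D3(BJ)/def2-SVP, the saddle point's and those of the minima on both sides, the barrier in electronic energy above the separated molecules in the gas phase comes to 1.9 kcal/mol at B3LYP-D3(BJ)/def2-SVP, 6.1 kcal/mol at M06-2X/6-31G(d), 3.1 kcal/mol at PBE0-D3(BJ)/def2-TZVP, 10.9 kcal/mol at ωB97X-D/def2-TZVP and 10.0 kcal/mol at ωB97M-V/def2-TZVP. The shifts are taken one at a time. To begin, going from B3LYP-D3(BJ)/def2-SVP to PBE0-D3(BJ)/def2-TZVP//B3LYP-D3(BJ)/def2-SVP, in electronic energy in the gas phase, raises the barrier, counted from the separated molecules, by 1.2 kcal/mol. Next, going from B3LYP-D3(BJ)/def2-SVP to M06-2X/6-31G(d)//B3LYP-D3(BJ)/def2-SVP, in electronic energy in the gas phase, raises the barrier, counted from the separated molecules, by 4.2 kcal/mol. Finally, going from B3LYP-D3(BJ)/def2-SVP to ωB97X-D/def2-TZVP//B3LYP-D3(BJ)/def2-SVP, in electronic energy in the gas phase, raises the barrier, counted from the separated molecules, by 9.0 kcal/mol.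

The surroundings remain, with two continuum models for each of two solvents. For toluene, going from the gas phase to a conductor-like polarizable continuum model of toluene at B3LYP-D3(BJ)/def2-SVP, in electronic energy, moves the barrier, counted from the separated molecules, by 0.1 kcal/mol, which counts as about the same. With the other model, going from the gas phase to the SMD (solvation model based on density) continuum model of toluene at B3LYP-D3(BJ)/def2-SVP, in electronic energy, moves the barrier, counted from the separated molecules, by 0.6 kcal/mol, which counts as about the same. For acetonitrile, going from the gas phase to a conductor-like polarizable continuum model of acetonitrile at B3LYP-D3(BJ)/def2-SVP, in electronic energy, moves the barrier, counted from the separated molecules, by 0.3 kcal/mol, which counts as about the same. Its other model completes the set: going from the gas phase to the SMD (solvation model based on density) continuum model of acetonitrile at B3LYP-D3(BJ)/def2-SVP, in electronic energy, moves the barrier, counted from the separated molecules, by 0.1 kcal/mol, which counts as about the same.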